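The forecaster could see the drawn structures and the list of bonds that change; it could see no number of the calculation. Drawn with its labels, the step is `[H]/N=[CH:8]/[C:3](=C)[N:4]=[C:5](C)[CH3:1]>>C=[C:3]=[N:4][C:5](C)=[CH2:1].N=[CH2:8]`. C8 is an imine carbon joined to C3. C3 carries a methylene end and N4, and N4 is double-bonded to C5, which bears a methyl group and the carbon C1 with its hydrogen H1. Reading the two sides, C8-H1 forms, C1-H1 and C3-C8 break, C1-C5 rises to a double bond, C5-N4 drops to a single bond and C3-N4 rises to a double bond. One molecule becomes two, and the reacting atoms form a ring of six atoms at the transition state.

The forecaster reasoned that C3-C8 would be strengthened by conjugation with the imine and the methylene end and would cost a lot to stretch. It reasoned that C1-H1 would be activated only modestly by its aza-allylic position. It judged that this kind of fragmentation would be a hard thermal process. It thought that conjugation in the emerging product would lower the cost somewhat. The forecaster inferred a figure for the barrier from these costs. The forecaster reasoned that the step should be endothermic and that C3-C8 should be substantially broken before the new pi system would gain stability. It concluded that the transition state should be late. It expected C1-H1 to be stretched past its normal length and C3-C8 to be elongated toward separation.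

What has to be settled first is what kind of path this is. The optimised saddle point has a single imaginary frequency of 896i cm-1, and the path runs in one stage. Which motion carries that frequency? Of the stretching of the three forming and breaking bonds in the imaginary mode, C1-H1 makes up 50%, and of the stretching of the three forming and breaking bonds in the imaginary mode, C3-C8 makes up 12%.

How far apart are the atoms at that point? For the bond that gives up H1, the calculation has a C1-H1 distance of 1.10 Å at the reactant end of the path and then a C1-H1 distance of 1.61 Å at the transition state. The forecast of 1.40 Å for C1-H1 was 0.21 Å too short. The carbon-carbon bond comes next, with a C3-C8 distance of 1.48 Å at the reactant end of the path and then a C3-C8 distance of 1.92 Å at the transition state. The forecast of 2.20 Å for C3-C8 was 0.28 Å too long. And where does H1 arrive? Its new partner stands at a C8-H1 distance of 1.23 Å, on the way to a C8-H1 distance of 1.10 Å at the product end of the path.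

A length is one measure of a bond, and a sceptic wants a second. By bond order is meant the Wiberg bond order in the IAO basis, by charge the IAO charge, at B3LYP-D3(BJ)/def2-SVP. How much bond is left, and how much is new? The saddle point has C8-H1 with a bond order of 0.62 at the transition state, C1-H1 with a bond order of 0.27 and C3-C8 with a bond order of 0.47. The framework of the ring carries C1-C5 with a bond order of 1.44, C5-N4 with a bond order of 1.37 and C3-N4 with a bond order of 1.52. How much of the change is done at this point? C8-H1 has covered 67% of the way to its product bond order, and C1-H1 has covered 72% of the way to its product bond order. C3-C8 has covered 55% of the way to its product bond order. Now the look of the saddle point. The three forming and breaking bonds have made 64% of their change in bond order on average. The blind forecast that the transition state would be late holds: this is a late transition state.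

Does charge travel with the hydrogen? The moving atom shows a charge of 0.16 e on H1 at the reactant end of the path and a charge of 0.16 e on H1 at the transition state. The carbon it leaves shows a charge of -0.42 e on C1 at the reactant end of the path and a charge of -0.35 e on C1 at the transition state. The carbon that receives it shows a charge of 0.04 e on C8 at the reactant end of the path and a charge of -0.07 e on C8 at the transition state.

What remains is the cost, and for that a convention has to be fixed. Energies are given in electronic energy at M06-2X/def2-TZVP//B3LYP-D3(BJ)/def2-SVP in the gas phase, unless something else is named, and a barrier is counted from the minimum at the reactant end of the path. Two heights are needed, the far end of the path and the pass itself. For the far end, the calculation arrives at a reaction energy in electronic energy between the minima at the two ends of the path at M06-2X/def2-TZVP//B3LYP-D3(BJ)/def2-SVP in the gas phase that comes to 35.9 kcal/mol. For the pass, it gives a barrier in electronic energy above the minimum at the reactant end of the path at M06-2X/def2-TZVP//B3LYP-D3(BJ)/def2-SVP in the gas phase that comes to 81.0 kcal/mol. The blind forecast of 47.0 kcal/mol for the barrier in electronic energy above the minimum at the reactant end of the path at M06-2X/def2-TZVP//B3LYP-D3(BJ)/def2-SVP in the gas phase was 34.0 kcal/mol too low.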